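Which bonds are new on the product side of the step `FC(F)(F)[C:8]#[N+:4][S-:1].C/[CH:7]=[N:2]/c1ccc([N+](=O)[O-])cc1>>C[C@H:7]1[S:1][N:4]=[C:8](C(F)(F)F)[N:2]1c1ccc([N+](=O)[O-])cc1`, which are gone, and what stands at the reacting atoms?

At C8 of the nitrile sulfide stands a trifluoromethyl group, and C8 is joined by a triple bond to N4, which carries a formal positive charge; N4 is bonded to the terminal S1, which carries a formal negative charge. The other reactant is an imine: C7 bears a methyl group and one hydrogen and is joined by a double bond to N2, whose other substituent is a phenyl ring with a nitro group para to N2.

As drawn, from left to right, this step is a 1,3-dipolar cycloaddition of a nitrile sulfide to an imine.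

The product is a single molecule with a five-membered ring made up of S1, N4, C8, N2 and C7. Two bonds form: C8-N2 joins the carbon with the trifluoromethyl group to the imine nitrogen, and S1-C7 joins the sulfur to the imine carbon. No bond breaks outright. C8-N4 drops to a double bond, and N2-C7 drops to a single bond. The formal charges on N4 and S1 are gone in the product, where S1 has two single bonds. C7 now carries four different substituents, namely methyl, hydrogen, S1 and N2, so it is a stereocentre, drawn with one configuration. N2 has three bonds in the product and no hydrogen, the third being the one to the phenyl ring.

The two levels differ in how the energy is computed, not in the structures: the geometries are those of B3LYP-D3(BJ)/def2-SVP; by reaction energy is meant the difference between the separate, relaxed molecules of the two sides; electronic energies in the gas phase are used throughout.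

For this step the calculation gives a reaction energy of -45.1 kcal/mol at B3LYP-D3(BJ)/def2-SVP and of -39.6 kcal/mol at B3LYP-D3(BJ)/def2-TZVP; the shift is +5.5 kcal/mol.

For this class (71 counted steps), the median shift is +5.2 kcal/mol and eight of ten fall between +3.8 kcal/mol and +6.6 kcal/mol; this step is not among those counted; it lies inside that span.

For a further step in this class, its reaction energy at B3LYP-D3(BJ)/def2-SVP plus 5.2 kcal/mol stands for the one at B3LYP-D3(BJ)/def2-TZVP, give or take 1.4 kcal/mol (how far that span reaches from its median); the margin is on the shift between the two levels alone, not on how accurate either level is.

Worked on this step, -45.1 kcal/mol plus 5.2 kcal/mol makes -39.9 kcal/mol, against -39.6 kcal/mol at B3LYP-D3(BJ)/def2-TZVP, a gap of 0.3 kcal/mol, inside the margin; without the median shift the two values lie 5.5 kcal/mol apart. This step's reaction energy is better taken from ωB97M-V/def2-TZVP, which on the same geometries gives -51.2 kcal/mol.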